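Look at the drawn structures before believing anything: `C1C[CH2:9]C2(C1)C(N(C(=O)C2)OCc1cccc(c1)Cl)=O.c1c2c(ccc1)C([N:3]([O:7])C2=O)=O>>[C@]12(CC(N(OCc3cccc(Cl)c3)C1=O)=O)[CH:9]CCC2.c1c2c(C(=O)[N:3]([OH:7])C2=O)ccc1`. What can be read from them alone? On the left, the substrate has a cyclopentane ring joined through a spiro carbon to the imide ring, and C9 is a ring carbon bonded to that spiro carbon. C9 carries H9. In the phthalimide oxyl, O7 sits on N3 and carries no hydrogen. On the right, the former H9 sits on O7, and C9 has lost it. As drawn, the step is a hydrogen atom transfer to the phthalimide N-oxyl radical.

Two things have to be known: how high the barrier is, and where H9 stands between C9 and O7 at the transition state. Neither can be read from a drawing, so any answer at this stage is a forecast. The forecaster saw the structures, the bonds that change, the method and what was asked, and no number. The forecaster reasoned that the carbon-hydrogen bond at C9 would be fairly strong. It expected the new oxygen-hydrogen bond to be noticeably weaker, since delocalisation between nitrogen and oxygen should stabilise the oxyl radical. The step should therefore run uphill. The forecaster argued that the imide carbonyl one atom from C9 would mildly disfavour a transition state with the electrophilic oxyl pulling electron density from carbon. It expected eased eclipsing in the ring to offset part of that penalty. The forecaster concluded that the intrinsic barrier of such a transfer would combine with the uphill cost and this slight deactivation. The forecaster expected a somewhat late transition state because the step should run uphill. It expected the hydrogen past the midpoint toward oxygen, with the forming bond clearly longer than its final value.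

Before any energy can be trusted, its terms must be clear: energies are gas-phase electronic energy, counted from the complex of both partners. A neural network potential named OrbMol v2 provided both geometries and energies. The potential imitates ωB97M-V with def2-TZVPD. A small network trained on similar steps at the potential's target DFT level corrected each electronic energy.

What does the step cost overall? The calculation puts a 15.0 kcal/mol reaction energy from the first minimum to the last, where the products remain together as one complex on it. And how high is the climb? The transition state carries a barrier that comes to 22.9 kcal/mol. The blind guess of 16.0 kcal/mol for the barrier lay 6.9 kcal/mol too low. A single arrangement and conformer of the partners was followed, and a lower one may exist.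

Where, then, is the hydrogen? Its old bond needs two pictures. The substrate has a C9-H9 distance of 1.09 Å at the reactant end of the path, and the saddle point shows C9-H9 of length 1.31 Å at the saddle point. The forecast of 1.32 Å for C9-H9 turned out 0.01 Å too long.

What happens at the oxygen? The oxyl oxygen also carries N3-O7, with N3-O7 at 1.25 Å at the path's start, N3-O7 at 1.33 Å in the transition state and N3-O7 at 1.36 Å at the end of the path. The new bond needs the same two pictures, taken from the other side: the hydroxyimide has H9-O7 of length 0.98 Å in the path's last minimum, and the saddle point shows an H9-O7 separation of 1.21 Å in the transition structure. The forecast of 1.20 Å for H9-O7 was 0.01 Å too short. The electronic energies include no zero-point energy, and a hydrogen moves in this step.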